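`CS/[CH:3]=[CH:5]/[CH:2]=[CH2:1].C/[CH:7]=[CH:9]/C#N`

Look with me at the ring of atoms in which the bonds change. At the saddle point the reacting atoms form a ring of six: C1, C2, C5, C3, C7 and C9, and its shape is endo. The diene `CS/[CH:3]=[CH:5]/[CH:2]=[CH2:1]` brings C1, C2, C5 and C3, with a methylthio group on C3. The alkene `C/[CH:7]=[CH:9]/C#N` brings C7, which carries a methyl group, and C9, which carries the cyano group. What has to happen to reach `CS[C@H:3]1[CH:5]=[CH:2][CH2:1][C@@H:9](C#N)[C@@H:7]1C`? Two new bonds form, C1-C9 and C3-C7. C2-C5 rises to a double bond. C1-C2 drops to a single bond, C5-C3 drops to a single bond, and C9-C7 drops to a single bond.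

The saddle point and the minima on both sides were optimised at B3LYP-D3(BJ)/def2-SVP, and every other level you meet here is a single point on those structures. How high is the barrier, and how does its value depend on the level you name with it? Before any energy you need the convention: unless something else is named, an energy here is an electronic energy at B3LYP-D3(BJ)/def2-SVP in the gas phase, and a barrier is counted from the separated molecules.

Start with the geometry's own level, where the climb comes out as a 14.6 kcal/mol barrier in electronic energy above the separated molecules at B3LYP-D3(BJ)/def2-SVP in the gas phase. What does the product side look like there? The calculation finds a reaction energy in electronic energy between the separate, relaxed molecules of the two sides at B3LYP-D3(BJ)/def2-SVP in the gas phase that comes to -39.9 kcal/mol.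

Now take the dispersion term away, and you have a 27.1 kcal/mol barrier in electronic energy above the separated molecules at B3LYP/def2-SVP//B3LYP-D3(BJ)/def2-SVP in the gas phase. What is that term worth here? At B3LYP-D3(BJ)/def2-SVP, in electronic energy, the D3(BJ) dispersion term lowers the barrier, counted from the separated molecules, by 12.5 kcal/mol.

Next, put the term back and change the basis set, which yields an 18.6 kcal/mol barrier in electronic energy above the separated molecules at B3LYP-D3(BJ)/def2-TZVP//B3LYP-D3(BJ)/def2-SVP in the gas phase. As for the shift, going from B3LYP-D3(BJ)/def2-SVP to B3LYP-D3(BJ)/def2-TZVP//B3LYP-D3(BJ)/def2-SVP, in electronic energy in the gas phase, raises the barrier, counted from the separated molecules, by 3.9 kcal/mol.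

Which level comes next by name? One with another functional, for which you get a 15.7 kcal/mol barrier in electronic energy above the separated molecules at PBE0-D3(BJ)/def2-TZVP//B3LYP-D3(BJ)/def2-SVP in the gas phase. Against the starting level, going from B3LYP-D3(BJ)/def2-SVP to PBE0-D3(BJ)/def2-TZVP//B3LYP-D3(BJ)/def2-SVP, in electronic energy in the gas phase, raises the barrier, counted from the separated molecules, by 1.1 kcal/mol.

Two levels remain, and they share a functional. For one of them, going from B3LYP-D3(BJ)/def2-SVP to ωB97X-D/def2-SVP//B3LYP-D3(BJ)/def2-SVP, in electronic energy in the gas phase, raises the barrier, counted from the separated molecules, by 4.1 kcal/mol. For the other, going from B3LYP-D3(BJ)/def2-SVP to ωB97X-D/def2-TZVP//B3LYP-D3(BJ)/def2-SVP, in electronic energy in the gas phase, raises the barrier, counted from the separated molecules, by 7.9 kcal/mol.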